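Start with the drawn reactants, `Fc1ccccc1[C@@:1]12[CH:8]=[CH:4][C@@H:7](O1)[C:5](C(F)(F)F)=[C:2]2C(F)(F)F` and `Fc1cccc([C@@:1]23[CH:8]=[CH:4][C@@H:7](O2)[C:5](C(F)(F)F)=[C:2]3C(F)(F)F)c1`. In each, an oxygen bridge joins C1 and C7. C1 carries the phenyl ring, C2 and C5 each carry a trifluoromethyl group, and C7 carries a hydrogen. C1-C8 and C7-C4 break, acetylene leaves, and a furan ring remains. The step, drawn for the 2-fluorophenyl member, is `Fc1ccccc1[C@:1]12O[C@H:7]([CH:4]=[CH:8]1)[C:5](C(F)(F)F)=[C:2]2C(F)(F)F>>Fc1ccccc1-[c:1]1o[cH:7][c:5](C(F)(F)F)[c:2]1C(F)(F)F.[CH:8]#[CH:4]`.

What differs between the two reactants? Only the place of one fluorine on the phenyl ring. In the 2-fluorophenyl member it stands next to the ring carbon bonded to C1; in the 3-fluorophenyl member it stands one ring carbon along. In both it is bonded to no reacting atom. What can such a shift do to the barrier?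

The forecaster reasoned that a fluorine on the phenyl ring would act on C1 only weakly from either place. It thought that the electronic difference between the two places should be slight. It pictured the phenyl ring turning toward the forming furan and expected the fluorine of the 2-fluorophenyl member to meet the trifluoromethyl group on C2. The forecaster judged that penalty to be small because the trifluoromethyl group would already force the phenyl ring out of plane in both members. The forecaster expected the 3-fluorophenyl member to lie marginally below the other. It concluded that the two barriers would count as the same.

Unless something else is named, an energy here is an electronic energy at ωB97M-V/def2-TZVP on geometries from B3LYP-D3(BJ)/def2-SVP in the gas phase, and a barrier is counted from the reactant at its lowest located minimum. The blind forecast that the two barriers would come out about the same does not hold: the barrier in electronic energy above the reactant at its lowest located minimum at ωB97M-V/def2-TZVP//B3LYP-D3(BJ)/def2-SVP in the gas phase for the 3-fluorophenyl member, 39.8 kcal/mol, is lower than that for the 2-fluorophenyl member, 41.8 kcal/mol. Concerning the size of the gap, the blind forecast of 0.6 kcal/mol for the gap between the two barriers in electronic energy above the reactant at its lowest located minimum at ωB97M-V/def2-TZVP//B3LYP-D3(BJ)/def2-SVP in the gas phase came out 1.4 kcal/mol too small. From one member to the other, the barrier in electronic energy above the reactant at its lowest located minimum at ωB97M-V/def2-TZVP//B3LYP-D3(BJ)/def2-SVP in the gas phase of the 2-fluorophenyl member lies 2.0 kcal/mol above that of the 3-fluorophenyl member.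

What has to be known next is how the two transition states look. For the bonds and atoms, the charges are IAO charges and the bond orders are of Wiberg's kind, in the IAO basis, at B3LYP-D3(BJ)/def2-SVP. The phenyl ring sits on C1. The bond to ask about is C1-C8, then C7-C4, and then the charges on C1, C7, C4 and C8. The two members are about the same in the mean share of their change in bond order that the two breaking bonds have made, the charge on C1, the charge on C7, the charge on C4, the charge on C8 and the synchronicity, all at the transition state. And where does each transition state stand on the path? The transition state is central in both members.

Where does the step end? The reaction energy in electronic energy between the separate, relaxed molecules of the two sides at ωB97M-V/def2-TZVP//B3LYP-D3(BJ)/def2-SVP in the gas phase for the 3-fluorophenyl member, 14.6 kcal/mol, and that for the 2-fluorophenyl member, 14.7 kcal/mol, are about the same.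

How far does the difference hang on the method behind the energies? The barrier in electronic energy above the reactant at its lowest located minimum at B3LYP-D3(BJ)/def2-SVP in the gas phase for the 2-fluorophenyl member, 36.7 kcal/mol, is higher than that for the 3-fluorophenyl member, 34.0 kcal/mol.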